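`c12c(CCC[C@@H]1NC([C@H]1CCc3s[c:4]([NH:5][C:3]([C@H:1](C)[NH:2]C)=[O:8])[n:7]c13)=O)cccc2`

A: Through the whole step every bond stays in place: the thiazole ring keeps its fused carbon ring, that ring keeps its carboxamide arm to the saturated ring fused on benzene, C1 keeps its methyl group and the methylamino nitrogen N2, and every stereocentre keeps its sense. Here is the molecule: `c12c(CCC[C@@H]1NC([C@H]1CCc3s[c:4]([NH:5][C:3]([C@H:1](C)[NH:2]C)=[O:8])[n:7]c13)=O)cccc2`

B: The moving part is C3-N5: C3 carries O8 and C1, and N5 carries H5 and the thiazole carbon C4, which sits between the sulfur and N7.

A: The step is a turn about the carbon-nitrogen bond of an N-aryl amide.

B: The side of O8 is held by C4 before the turn and by H5 after the turn.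

A: OrbMol v2 (a neural network potential) supplied the energies and geometries.

B: The forecast came first.

A: The forecaster saw the drawing, the type of step and a note on the start, and no number. It took the form before the turn for the ordinary arrangement of a secondary amide, well stabilised: the thiazole ring could lie coplanar with the amide, its sulfur could touch O8, and H5 could reach the lone pair of N2 in a hydrogen-bonded ring. After the turn it pictured the ring pushed toward C1 with its methyl and amine groups, the bond dipoles worse aligned and both contacts lost, and it allowed some repayment from the amine hydrogen on N2 reaching N7 and from the cheap placing of H5 beside O8. It therefore judged the form after the turn the less stable one, by a moderate margin. On the barrier it weighed two pulls: the electron-poor thiazole competed for the lone pair of N5 and weakened the double-bond character of C3-N5, which argued for a barrier lower than in a simple alkyl amide, while the extra stability before the turn and the loss of conjugation and hydrogen bond at the saddle point, with the ring crowding C1, argued the other way. It settled on a barrier of middling height. At the transition state it pictured the nitrogen lone pair out of overlap with the carbonyl, N5 somewhat pyramidal and the axis stretched.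

B: Barriers start from the first minimum, as gas-phase electronic energy.

A: The calculation shows a barrier of 15.5 kcal/mol.

B: A single initial conformer stands behind the barrier.

A: On the barrier the forecaster said 16.0 kcal/mol, which is 0.5 kcal/mol too high.

B: The same profile holds a barrier of 10.6 kcal/mol for the way back.

A: The end lies 4.9 kcal/mol above the start.

B: The forecast of 5.5 kcal/mol for the end minus the start ended up 0.6 kcal/mol too high.

A: What happens along the axis?

B: C3-N5 goes from 1.38 Å through 1.45 Å at the transition state to 1.39 Å. For the axis at the saddle point the guess came to 1.43 Å, 0.02 Å too short. C3-O8 is 1.20 Å at the saddle, against 1.21 Å before the turn and 1.21 Å after the turn.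

A: How does N5 sit at the top of the path?

B: The sum of the three bond angles at N5 reads about 345° in the transition state, against 359° before the turn and 354° after the turn. At the saddle point both groups on N5 lean away from O8, one on each face of the carbonyl plane.

A: And the dihedral angles about the axis?

B: At the transition state the dihedral angle O8-C3-N5-H5 comes to 107°; it is about 175° before the turn and about 0° after the turn. The dihedral angle O8-C3-N5-C4 is about 5° before the turn, -116° at the saddle and about -150° after the turn.

A: What becomes of H5 and the amine N2?

B: Before the turn the contact H5···N2 is 2.1 Å, at the transition state 2.7 Å, after the turn 4.0 Å.

A: Does the motion stay on the axis alone?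

B: A turn about C1-C3 comes with the motion. The torsion N2-C1-C3-O8 reads -107° at the transition state, against about -155° before the turn and about -75° after the turn.

A: The group joined through N5-C4 turns as well. At the saddle point the twist about N5-C4 (zero when flat) comes to about 15°; it is about 25° before the turn and about 20° after the turn.

B: OrbMol v2 was trained to match ωB97M-V in def2-TZVPD.

A: One further route belongs beside this one.

B: Only one of the two paths over the top was calculated.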